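Start with what sits around the reacting atoms in `CC(C)=[C:3](O)[NH:2][C-:4]=[NH2+]`. C3 is one end of a carbon-carbon double bond whose other end carries two methyl groups. C3 also bears a hydroxyl group and is bonded to N2. N2 carries one hydrogen and is bonded on its other side to C4. C4 is drawn with a negative formal charge and has only two neighbours: N2 and a terminal nitrogen that is drawn with a positive formal charge and two hydrogens.

In the product `[H]/[N:2]=[C:4](\N)[C:3](O)=C(C)C` the chain has been reordered. The bond C3-C4 forms and the bond C3-N2 breaks, so the hydroxy-substituted alkenyl carbon has moved from nitrogen to the neighbouring carbon. C4-N2 rises to a double bond as drawn, N2 keeps its hydrogen, the terminal nitrogen is now a plain amino group, and the formal charges are gone. At the saddle point the reacting atoms N2, C3 and C4 form a ring of three atoms.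

For somebody who wants to use such a number, two things are open. How high is the climb for this shift? And how far does the answer depend on the level at which the energy is evaluated? One convention comes before any energy: the level is B3LYP-D3(BJ)/def2-SVP in the gas phase and the energies are given in electronic energy, unless something else is named; a barrier is counted from the minimum at the reactant end of the path. The saddle point and the minima on both sides were optimised there, and every other level named below is a single point on those structures.

For the climb itself, the barrier in electronic energy above the minimum at the reactant end of the path in the gas phase, always with the saddle point and the minima on both sides as optimised at B3LYP-D3(BJ)/def2-SVP, comes to 51.6 kcal/mol at B3LYP-D3(BJ)/def2-SVP, 52.6 kcal/mol at B3LYP/def2-SVP, 50.9 kcal/mol at M06-2X/def2-TZVP and 52.2 kcal/mol at ωB97M-V/def2-TZVP.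

The energy of the whole step comes next. At the level of the geometries the calculation finds a reaction energy of -22.6 kcal/mol in electronic energy between the minima at the two ends of the path at B3LYP-D3(BJ)/def2-SVP in the gas phase. With the dispersion term left out the result is a reaction energy of -21.4 kcal/mol in electronic energy between the minima at the two ends of the path at B3LYP/def2-SVP//B3LYP-D3(BJ)/def2-SVP in the gas phase. The third level returns a reaction energy of -23.1 kcal/mol in electronic energy between the minima at the two ends of the path at M06-2X/def2-TZVP//B3LYP-D3(BJ)/def2-SVP in the gas phase. The fourth yields a reaction energy of -23.1 kcal/mol in electronic energy between the minima at the two ends of the path at ωB97M-V/def2-TZVP//B3LYP-D3(BJ)/def2-SVP in the gas phase.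

What remains is the shift of the climb against the level of the geometries, for the two levels with the triple-zeta basis set. In the computed numbers, going from B3LYP-D3(BJ)/def2-SVP to M06-2X/def2-TZVP//B3LYP-D3(BJ)/def2-SVP, in electronic energy in the gas phase, moves the barrier, counted from the minimum at the reactant end of the path, by 0.7 kcal/mol, which counts as about the same. For the other of the two, going from B3LYP-D3(BJ)/def2-SVP to ωB97M-V/def2-TZVP//B3LYP-D3(BJ)/def2-SVP, in electronic energy in the gas phase, moves the barrier, counted from the minimum at the reactant end of the path, by 0.6 kcal/mol, which counts as about the same.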